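`COC(=O)c1ccc(/[CH:2]=[CH:8]/[CH2:7][B:4](Cl)Cl)cc1`

B4-C2 and B4-C7 are the two bonds at stake in this reaction: `COC(=O)c1ccc(/[CH:2]=[CH:8]/[CH2:7][B:4](Cl)Cl)cc1>>COC(=O)c1ccc([C@H:2]([CH:8]=[CH2:7])[B:4](Cl)Cl)cc1`. The starting molecule is built on a benzene ring with two groups opposite each other. One is a methyl ester. The other is a three-carbon chain joined to the ring through C2. C2 carries one hydrogen and has a double bond to C8, and the ring and C7 are drawn trans across that double bond. C8 carries one hydrogen and has a single bond to C7, a methylene carbon at the end of the chain remote from the ring. C7 bears the boron atom B4, and B4 carries two chlorine atoms besides. In the reaction the boron travels from one end of the chain to the other: B4-C7 breaks and B4-C2 forms, in the same step. Between those two ends, C7-C8 rises to a double bond and C8-C2 drops to a single bond. In the product C2 is a stereocentre, drawn as a single hand, which bears the boron next to its hydrogen, the ring and C8, and C7 is the bare methylene end of a new vinyl group. The numbers of 32 reactions of our own computing, each, as drawn, a 1,3-borotropic shift of an allylboron compound, stand together on a card (a summary in numbers, counted over reactions of one class) of this reaction's class; without exception they start from an allyldichloroborane with an (E) group on the far end carbon of the allyl part. At ωB97M-V/def2-TZVP//B3LYP-D3(BJ)/def2-SVP in the gas phase, all energies are electronic; a barrier counts from the minimum at the reactant end of the path. Half of the card's barriers lie under 22.5 kcal/mol, half over it; the middle eight tenths reach from 21.0 kcal/mol to 25.6 kcal/mol. The card checks itself: one member is left out and estimated by the median of the rest, and so each in turn; the mean miss is 1.3 kcal/mol, and for 84% of the members the estimate comes within two kcal/mol. For this reaction the estimate, the median of the other members, is 22.5 kcal/mol. Computed, this reaction's barrier comes to 22.4 kcal/mol. Against the card's middle eight tenths this barrier lies inside the span. The estimate came out 0.1 kcal/mol too high, a miss smaller than the card's mean error of 1.3 kcal/mol. At the saddle point, the card has B4-C2 between 1.73 Å and 1.77 Å in eight of ten reactions and estimates 1.75 Å; calculated: 1.76 Å; the card has B4-C7 between 1.85 Å and 1.92 Å in eight of ten reactions and estimates 1.89 Å; calculated: 1.90 Å.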